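In `C[CH:6]=[N+:1]=[N-:4].FC(F)(F)[N:7]=[CH2:8]>>C[C@H:6]1[N:1]=[N:4][N:7](C(F)(F)F)[CH2:8]1` two bonds have to be made, C6-C8 and N4-N7. C6-N1 drops to a single bond, and so does C8-N7. No bond is drawn as lost entirely. The step drawn here, read from left to right, is a 1,3-dipolar cycloaddition of a diazo compound to an imine. Partner A is `C[CH:6]=[N+:1]=[N-:4]`, which bears N1, N4 and C6, and partner B is `[CH2:8]=[N:7]C(F)(F)F`, which bears N7 and C8. C6 carries a methyl group and one hydrogen, C8 is a methylene end, and N7 carries the trifluoromethyl group. A sceptic wants several things settled here. Do the new bonds arise in a single event, or does an intermediate stand on the way? Which of them moves ahead? Which partner supplies the electrons, and what does bending each one cost? By bond order is meant the Wiberg bond order in the IAO basis, by charge the IAO charge, at B3LYP-D3(BJ)/def2-SVP.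

The path comes first, since nothing else can be read without it. The path has a single stage. The optimised saddle point has C6-C8 at 2.03 Å and N4-N7 at 2.42 Å at the transition state; the finished ring has a C6-C8 distance of 1.54 Å at the product end of the path and an N4-N7 distance of 1.39 Å. Distances alone leave the progress of each bond open, and the electrons shared between the atoms have to be checked as well. The same structure carries a C6-C8 bond order of 0.47 at the transition state and an N4-N7 bond order of 0.20. C6-C8 has made 46% of its change in bond order, and N4-N7 has made 18% of its change in bond order. Along the path C6-C8 changes before N4-N7. Where on the path does this structure lie? The saddle point is early.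

Now the direction of the electrons. In the calculation, partner A has given up 0.30 e of charge at the transition state, and partner B has taken up 0.30 e of charge at the transition state. Do the frontier orbitals point the same way? The gap from the HOMO of partner A to the LUMO of partner B at B3LYP-D3(BJ)/def2-SVP, 4.0 eV, is smaller than the gap from the HOMO of partner B to the LUMO of partner A at B3LYP-D3(BJ)/def2-SVP, 7.2 eV.

Only the energies remain to be examined. The level is ωB97M-V/def2-TZVP//B3LYP-D3(BJ)/def2-SVP in the gas phase and the energies are given in electronic energy, unless something else is named; a barrier is counted from the separated molecules. What does the bending cost, and what pays for it? The 15.1 kcal/mol of electronic energy to distort partner A, the 11.9 kcal/mol of electronic energy to distort partner B and the electronic interaction energy of -24.1 kcal/mol between them add up to the barrier of 2.9 kcal/mol in electronic energy above the separated molecules at B3LYP-D3(BJ)/def2-SVP in the gas phase. How high is the barrier at the reference treatment? The calculation arrives at a barrier in electronic energy above the separated molecules at ωB97M-V/def2-TZVP//B3LYP-D3(BJ)/def2-SVP in the gas phase that comes to 4.9 kcal/mol. Where does the step end? Its computed end point is a reaction energy in electronic energy between the separate, relaxed molecules of the two sides at ωB97M-V/def2-TZVP//B3LYP-D3(BJ)/def2-SVP in the gas phase that comes to -32.3 kcal/mol.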